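The reaction as drawn is `CC1=CC[C@]2([OH:5])C[C@H]1[C@H](c1ccc(O)cc1)OC2(C)C.CC(C)[C:7](=O)[n+:6]1ccc(N2CCCC2)cc1.CC(C)C(=O)[O-:8]>>CC1=CC[C@]2([O:5][C:7](=O)C(C)C)C[C@H]1[C@H](c1ccc(O)cc1)OC2(C)C.CC(C)C(=O)[OH:8].c1c[n:6]ccc1N1CCCC1`. The substrate carries a tertiary hydroxyl group, O5-H5, on a ring carbon. The isobutyryl pyrrolidinopyridinium bears a formal positive charge on the ring nitrogen N6, which is bonded to the carbonyl carbon C7. The isobutyrate bears a formal negative charge, and O8 is one of its two oxygens. Between the two sides of the scheme, O5-C7 forms and H5-O8 forms, while C7-N6 breaks and O5-H5 breaks. The products are the ester of the substrate, isobutyric acid and the neutral pyridine.

As drawn, the step is an acyl transfer from an acyl pyridinium ion to an alcohol, with a carboxylate taking the proton.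

The forecaster was shown the drawings, the bonds that change, the method and what was asked, but no number. In the gas phase it expected a tight ion pair among the reactants, with the carboxylate close to the cationic ring and to the hydroxyl group. It reasoned that a strong base activating the alcohol would hold the barrier down. Against that, it expected the tertiary oxygen O5 and the branched isopropyl group on C7 to disfavour the approach to a tetrahedral carbon. It reasoned that the pyrrolidino donor would make the acyl pyridinium less electrophilic. The forecaster expected C7-N6 to be clearly stretched at the saddle point and to stay unbroken, because the departure of the nitrogen should come after the addition. The forecaster expected the proton to be largely delivered to the carboxylate, because alkoxide character could not build up unassisted and the carboxylate should be a strong base in the gas phase. It expected H5-O8 to be short and to remain longer than a finished hydroxyl bond.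

The neural network potential OrbMol v2 gave the energies and geometries. The potential aims to copy ωB97M-V/def2-TZVPD. The electronic energies were corrected by a small network taught on like steps at the potential's target DFT level. Throughout, the measure is gas-phase electronic energy, from the minimum at the start of the path; at the reactant end the molecules form a single complex.

For this step the computation finds a 14.8 kcal/mol barrier, and the blind guess of 15.0 kcal/mol for the barrier lies 0.2 kcal/mol over the calculated value. The same step carries an energy of reaction of -11.6 kcal/mol, between the minima at either end, where the products remain together as one complex. Just one starting arrangement and conformer of the partners was followed.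

The next question concerns the bonds themselves. Here GFN2-xTB yielded the Wiberg bond orders. The optimised saddle point shows an O5-C7 bond order of 0.39 at the transition state and a C7-N6 bond order of 0.79. For the two bonds to the proton it has an O5-H5 bond order of 0.29 and an H5-O8 bond order of 0.53.

The lengths complete the picture. For the bond between the alcohol oxygen and the acyl carbon, the computed structures have O5-C7 measuring 1.90 Å at the saddle point and O5-C7 at 1.36 Å at the product end of the path. For the bond to the pyridine nitrogen, they have C7-N6 of length 1.46 Å at the start of the path and C7-N6 at 1.55 Å at the saddle. The guess of 1.80 Å for C7-N6 is 0.25 Å longer than the calculated value.

The proton remains. On the alcohol side the structures show an O5-H5 distance of 1.00 Å at the path's start and O5-H5 at 1.30 Å at the transition state. On the carboxylate side they show an H5-O8 length of 0.98 Å at the product end of the path and H5-O8 at 1.14 Å at the transition state. The forecast of 1.12 Å for H5-O8 is 0.02 Å shorter than the calculated value. The electronic energies contain no zero-point energy, and a hydrogen moves in this step. The path ends with the pyridine off the carbon, and a shallow adduct in between cannot be ruled out at the reference level.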